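Start with the structures as drawn: `C/[CH:8]=[CH:4]\[CH:5]=[CH2:7].Clc1ccccc1[CH:9]=[O:6]>>C[C@@H:8]1[CH:4]=[CH:5][CH2:7][O:6][C@@H:9]1c1ccccc1Cl`. C8 carries a methyl group and stands at one end of the diene; C7, at the other end, is a bare methylene end. C9 is the aldehyde carbon, doubly bonded to O6. It also carries one hydrogen and a benzene ring, and the chlorine sits on the ring carbon next to the one bonded to C9.

As drawn, from left to right, this step is a hetero-Diels-Alder reaction of a diene with a heterodienophile.

What has to change? C8-C9 forms, and C7-O6 forms. C8-C4 drops to a single bond, C5-C7 drops to a single bond, and C9-O6 drops to a single bond. C4-C5 rises to a double bond. In the product C8, C4, C5, C7, O6 and C9 make up a six-membered ring, with the methyl group on C8 and the chlorinated benzene ring on C9.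

What stands behind any number for this step? The saddle point and the minima on both sides were optimised at B3LYP-D3(BJ)/def2-SVP, and every other level here is a single point on those geometries. At the saddle point the reacting atoms form a ring of six atoms, and the shape is exo. Two things are open: how high is the barrier, and how far does the number differ from level to level?

What follows is electronic energy at B3LYP-D3(BJ)/def2-SVP in the gas phase, with each barrier counted from the separated molecules, wherever nothing else is named.

What does the geometry's own level give for the height? The calculation finds a 24.0 kcal/mol barrier at B3LYP-D3(BJ)/def2-SVP in the gas phase, in electronic energy, above the separated molecules. For the whole step it comes to a -24.0 kcal/mol reaction energy at B3LYP-D3(BJ)/def2-SVP in the gas phase, in electronic energy, between the separate, relaxed molecules of the two sides.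

Does that height depend on the level? The next level to ask, with the same basis set, is B3LYP/def2-SVP. The calculation now reports a 35.3 kcal/mol barrier at B3LYP/def2-SVP//B3LYP-D3(BJ)/def2-SVP in the gas phase, in electronic energy, above the separated molecules. Going from B3LYP-D3(BJ)/def2-SVP to B3LYP/def2-SVP//B3LYP-D3(BJ)/def2-SVP, in electronic energy in the gas phase, raises the barrier, counted from the separated molecules, by 11.3 kcal/mol. Its figure for the whole step is a -15.0 kcal/mol reaction energy at B3LYP/def2-SVP//B3LYP-D3(BJ)/def2-SVP in the gas phase, in electronic energy, between the separate, relaxed molecules of the two sides.

What happens when functional and basis set both differ? That question goes to M06-2X/def2-TZVP. Here the answer is a 28.8 kcal/mol barrier at M06-2X/def2-TZVP//B3LYP-D3(BJ)/def2-SVP in the gas phase, in electronic energy, above the separated molecules. Going from B3LYP-D3(BJ)/def2-SVP to M06-2X/def2-TZVP//B3LYP-D3(BJ)/def2-SVP, in electronic energy in the gas phase, raises the barrier, counted from the separated molecules, by 4.8 kcal/mol. Still open is the whole step, and there the calculation arrives at a -26.3 kcal/mol reaction energy at M06-2X/def2-TZVP//B3LYP-D3(BJ)/def2-SVP in the gas phase, in electronic energy, between the separate, relaxed molecules of the two sides.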